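`C[C@@]1(C2CC2)C[C@:4]2(C)[N:7]=[N:1][C@H:3]1[N:9]=[N:6]2`

Bonds to tally: C4-N6 and N9-C3 break, and the step as drawn is `C[C@@]1(C2CC2)C[C@:4]2(C)[N:7]=[N:1][C@H:3]1[N:9]=[N:6]2>>C[C@@]1(C2CC2)C[C:4](C)=[N:7][N:1]=[CH:3]1.[N:9]#[N:6]`.

The step drawn here, read from left to right, is a retro-Diels-Alder loss of dinitrogen from the bicyclic adduct of an azine and an alkene.

The left side is one molecule, a bicycle whose bridgeheads are C4 and C3. Three bridges of two atoms each link them: N7 and N1, double-bonded to each other; N9 and N6, also double-bonded to each other; and a methylene on C4 joined to an unlabelled ring carbon on C3. C4 holds N7 and N6, while C3 holds N1 and N9. The unlabelled ring carbon carries a methyl group and a cyclopropyl group. Beyond its ring bonds, C4 carries a methyl group and C3 a hydrogen.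

The right side has two molecules. One is dinitrogen, made of N9 and N6. The other is a monocycle, a six-membered ring of four carbons and two nitrogens. No pair of atoms that stands apart in the reactant is newly bonded in the products. C4-N7 rises to a double bond, and C3-N1 rises to a double bond. N1-N7 drops to a single bond. N6-N9, drawn double on the left, is drawn triple on the right.

A reaction energy is the difference between the separate, relaxed molecules of the two sides; all energies are electronic energies in the gas phase; the geometries come from B3LYP-D3(BJ)/def2-SVP and stay the same at both levels. At M06-2X/def2-TZVP this step's reaction energy is -38.7 kcal/mol; at ωB97M-V/def2-TZVP it is -36.7 kcal/mol: a shift of +2.0 kcal/mol. Among the 538 steps counted for this class, the median shift is +2.1 kcal/mol and eight of ten fall between +1.8 kcal/mol and +2.5 kcal/mol; among those counted, this step lies inside that span. For a further step in this class, the estimate of the reaction energy at ωB97M-V/def2-TZVP is the value at M06-2X/def2-TZVP plus 2.1 kcal/mol, usually to within 0.4 kcal/mol, that span's farthest reach from its median; that margin is on the change of level alone. Applied to this step, the rule turns -38.7 kcal/mol into -36.6 kcal/mol (plus 2.1 kcal/mol), where ωB97M-V/def2-TZVP gives -36.7 kcal/mol; the difference, 0.1 kcal/mol, is inside the margin.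

How often such an estimate holds was counted on some computed cases of the class; for further cases it may hold less often.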